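The groups at the reacting atoms can be read directly off the reaction as drawn, `O=[C:4]=[CH:3]F.CC(C)[CH:9]=[O:6]>>CC(C)[C@H:9]1[C@@H:3](F)[C:4](=O)[O:6]1`. The step drawn here, read from left to right, is a [2+2] cycloaddition of a ketene with a carbonyl compound to a beta-lactone.

In the ketene `O=[C:4]=[CH:3]F`, C4 carries two double bonds, one to an unlabelled oxygen and one to C3, and C3 bears a fluorine and a hydrogen. The aldehyde `CC(C)[CH:9]=[O:6]` has its carbonyl group between C9 and O6, and C9 bears a hydrogen and an isopropyl group, joined through the branching carbon of that group. The fluorine thus stands directly on one reacting carbon and the isopropyl group directly on the other.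

Each molecule brings one double bond to the change. The new bond C3-C9 forms between the fluorine-bearing carbon of the ketene and the carbonyl carbon of the aldehyde. The new bond C4-O6 forms between the oxygen-bearing carbon of the ketene and the carbonyl oxygen of the aldehyde. C3-C4 drops to a single bond, and C9-O6 drops to a single bond. The double bond from C4 to the unlabelled oxygen is drawn on both sides of the arrow.

In the product `CC(C)[C@H:9]1[C@@H:3](F)[C:4](=O)[O:6]1`, a four-membered ring runs from C9 through C3, C4 and O6 and back to C9. C3 now bears the fluorine and a hydrogen, C9 the isopropyl group and a hydrogen, C4 the carbonyl oxygen of the lactone, and O6 links C4 to C9. C3 and C9 are drawn as stereocentres, each with a defined configuration.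

Geometries from B3LYP-D3(BJ)/def2-SVP; on them electronic energies in the gas phase, barriers from the separated molecules. 17.4 kcal/mol at B3LYP/def2-SVP, 12.6 kcal/mol at B3LYP-D3(BJ)/def2-SVP: this step's barrier moves by -4.8 kcal/mol between the two. That move has a median of -5.8 kcal/mol in its class (357 steps computed alike) and runs from -7.6 kcal/mol to -4.4 kcal/mol in eight of ten: this step lies inside that span. In eight of ten or more of these steps the class's median, added to the barrier at B3LYP/def2-SVP, gave the barrier at B3LYP-D3(BJ)/def2-SVP to within 1.8 kcal/mol: on a next step of the class computed alike allow for that much. On this step itself 17.4 kcal/mol with the median added gives 11.6 kcal/mol, 1.0 kcal/mol from the 12.6 kcal/mol at B3LYP-D3(BJ)/def2-SVP: within that allowance.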